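What did the forecaster have to go on? Only the drawn structures, the list of bonds that change, and the method to be used. It had no geometry of the saddle point and no energy.

What do the structures show? The reactants are `[H]/[N:1]=[C:2](\C)N` and `C[CH:9]([CH3:6])[CH3:8]`, the products `C[CH:9]=[CH2:6]` and `C[C:2](N)([NH2:1])[CH3:8]`. In the reactants H6 sits on C6 and the methyl carbon C8 on C9. In the products the former H6 is bonded to N1 and C8 to C2. So C8-C2 forms and H6-N1 forms, while C9-C8 breaks and C6-H6 breaks. C9-C6 rises to a double bond, and C2-N1 drops to a single bond. The reacting atoms form a ring of six atoms at the transition state.

How high did the forecaster think the barrier would be? The forecaster reasoned that two strong bonds of a saturated hydrocarbon would have to be loosened at one saddle point. It reasoned that the migrating methyl group would sit between two carbons with only partial bonds to either. The forecaster thought the nitrogen would ease the hydrogen transfer, but that the methyl transfer would get no such help. It expected the products to lie above the reactants, and it reasoned that the new double bond would only partly repay the broken bonds. From all this the forecaster expected a very costly step.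

What look did it give the saddle point? The forecaster pictured the methyl carbon at equal stretched distances from C9 and C2. Its guess for the transition state was central.

The energies are electronic energies at B3LYP-D3/TZVP in the gas phase, each side as the set optimised it, each molecule on its own: the energies and the saddle point come from the RGD1 data set, which assigned the saddle point to this reaction with a trained classifier and reports no path followed from it at a DFT level. Ours are the bond orders (Wiberg, IAO basis) and the IAO charges, at B3LYP-D3(BJ)/def2-SVP on the set's geometries.

Where does the methyl carbon stand? The optimised saddle point has C8-C2 at 2.70 Å at the transition state. On this forming bond: the forecast of 2.15 Å for C8-C2 came out 0.55 Å too short. The bond to the carbon it leaves appears as C9-C8 at 2.34 Å. The forecast of 2.15 Å for C9-C8 came out 0.19 Å too short.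

Where is the hydrogen? The same structure shows H6-N1 at 1.07 Å and C6-H6 at 1.82 Å.

How far has each bond come in bond order? For the methyl transfer, C8-C2 stands at 20% of its change in bond order, and C9-C8 stands at 59% of its change in bond order. For the hydrogen transfer, H6-N1 stands at 80% of its change in bond order, and C6-H6 stands at 85% of its change in bond order. On average the four forming and breaking bonds stand at 61% of their change in bond order. As to the position of the saddle point, the blind forecast that the transition state would be central does not hold: the saddle point is late.

How do the two sides compare in energy? The calculation finds an 18.1 kcal/mol reaction energy. The way back has a 73.7 kcal/mol reverse barrier above the separate products.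

How high is the forward climb? It comes out as a barrier of 91.8 kcal/mol above the separate reactants. Against that number, the blind forecast of 78.0 kcal/mol for the barrier came out 13.8 kcal/mol too low. A second calculation, at the more reliable ωB97M-V/def2-TZVP//B3LYP-D3(BJ)/def2-SVP and with each molecule at its lowest located minimum, gives this step a forward barrier of 99.5 kcal/mol.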